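Let me start from the drawing: `O=C[C:2]#[N+:3][S-:9].O=C(c1ccco1)[CH:6]=[CH2:5]>>O=C[C:2]1=[N:3][S:9][CH2:5][C@H:6]1C(=O)c1ccco1`. The forecaster thought of reactivity before anything else, and it judged the nitrile sulfide a highly reactive dipole. It reasoned that the electron-poor alkene should be a good partner.

As drawn, from left to right, this step is a 1,3-dipolar cycloaddition of a nitrile sulfide to an alkene. Partner A is `O=C[C:2]#[N+:3][S-:9]`, which bears C2, N3 and S9, and partner B is `[CH2:5]=[CH:6]C(=O)c1ccco1`, which bears C5 and C6.

I read the drawing now. Two bonds form: C2-C6 and S9-C5. The product carries a five-membered ring. C2 bears the formyl group. C6 bears the furyl ketone. That is all the structures give me, so I go on with what the forecaster made of them.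

The forecaster argued that complexation should already have paid the entropic cost. It guessed a figure for the barrier above the complex from these thoughts. The forecaster reasoned that a sulfur-carbon bond is intrinsically long. It expected S9-C5 to stand at a larger distance than C2-C6 at the transition state. Both forming bonds should stay long relative to their final values, and it guessed a length for each. The forecaster concluded that a strongly exergonic ring formation should go with an early transition state.

That leaves four things to check: the barrier, two lengths and the look of the transition state. I take them in turn.

I begin with the energy. Energies are given in free energy (harmonic, 1 atm) at ωB97M-V/def2-TZVP//B3LYP-D3(BJ)/def2-SVP in the gas phase, unless something else is named, and a barrier is counted from the complex of the two partners. For the climb out of the complex, the calculation gives a barrier in free energy (harmonic, 1 atm) above the complex of the two partners at ωB97M-V/def2-TZVP//B3LYP-D3(BJ)/def2-SVP in the gas phase that comes to 13.5 kcal/mol. The blind forecast of 15.0 kcal/mol for the barrier in free energy (harmonic, 1 atm) above the complex of the two partners at ωB97M-V/def2-TZVP//B3LYP-D3(BJ)/def2-SVP in the gas phase was 1.5 kcal/mol too high, which counts as a hit. I note the other end of the path and move on. Next comes a reaction energy in free energy (harmonic, 1 atm) between the minima at the two ends of the path at ωB97M-V/def2-TZVP//B3LYP-D3(BJ)/def2-SVP in the gas phase that comes to -43.8 kcal/mol.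

Which pairing of frontier orbitals lies closer? The gap from the HOMO of partner A to the LUMO of partner B at B3LYP-D3(BJ)/def2-SVP, 4.7 eV, is larger than the gap from the HOMO of partner B to the LUMO of partner A at B3LYP-D3(BJ)/def2-SVP, 3.7 eV. What does bending the two partners cost? The electronic distortion energy of partner B at B3LYP-D3(BJ)/def2-SVP in the gas phase, 3.8 kcal/mol, is smaller than that of partner A, 11.7 kcal/mol. Set against that is an electronic interaction energy of -16.9 kcal/mol between the two distorted partners at the transition state at B3LYP-D3(BJ)/def2-SVP in the gas phase.

Now the geometry of the transition state. I take the carbon-carbon bond alone. The optimised structure has C2-C6 at 2.33 Å at the transition state. The forecast of 2.25 Å for C2-C6 was 0.08 Å too short, which counts as a hit. I turn to the sulfur-carbon bond. The same structure has S9-C5 at 2.72 Å. The forecast of 2.50 Å for S9-C5 was 0.22 Å too short. I want the finished ring beside these two lengths. The ring has C2-C6 at 1.53 Å at the product end of the path and S9-C5 at 1.86 Å.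

How far have the bonds come? By bond order is meant the Wiberg bond order in the IAO basis, by charge the IAO charge, at B3LYP-D3(BJ)/def2-SVP. The transition state carries a C2-C6 bond order of 0.22 at the transition state and an S9-C5 bond order of 0.26. The two old multiple bonds show a C2-N3 bond order of 2.11 and a C6-C5 bond order of 1.64. Charge moves as well. Partner A has given up 0.03 e of charge at the transition state, and partner B has taken up 0.03 e of charge at the transition state. I put the forming bonds on a common scale. C2-C6 has made 23% of its change in bond order at the transition state, and S9-C5 has made 26% of its change in bond order. On average the two forming bonds stand at 25% of their change in bond order. S9-C5 and C2-C6 are about equally far along at the transition state. The blind forecast that the transition state would be early holds: this is an early transition state.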